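Two new bonds have to be made in `CO/[C:9]([CH:8]=[CH2:7])=[CH:4]\CCC/[CH:3]=[CH:2]/F>>CO[C:9]1=[CH:8][CH2:7][C@@H:2](F)[C@@H:3]2CCC[C@H:4]12`: C7-C2 and C4-C3. Nothing is cut outright, but the double bonds move. C7-C8 drops to a single bond, C9-C4 drops to a single bond, C2-C3 drops to a single bond, and C8-C9 rises to a double bond. The methoxy group stays on C9 and the fluorine stays on C2. The product as drawn has a six-membered ring fused to a five-membered ring. As drawn, from left to right, this step is an intramolecular Diels-Alder reaction. At the saddle point the ring fusion is cis.

How high is the climb to that saddle point? When I quote a barrier to a colleague, I want to know what the figure stands on. Does it change with the starting point of the count, with the level of theory, with the surrounding medium?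

The setting, unless another is named: electronic energy, ωB97M-V/def2-TZVP//B3LYP-D3(BJ)/def2-SVP, the gas phase, with a barrier measured from the reactant at its lowest located minimum. On that footing the calculation gives a barrier of 29.3 kcal/mol above the reactant at its lowest located minimum, in electronic energy at ωB97M-V/def2-TZVP//B3LYP-D3(BJ)/def2-SVP in the gas phase. The minimum at the reactant end of the path is a second starting point, and counting from it yields a barrier of 27.2 kcal/mol above the minimum at the reactant end of the path, in electronic energy at ωB97M-V/def2-TZVP//B3LYP-D3(BJ)/def2-SVP in the gas phase.

Now hold the geometries fixed and change the level. The barrier in electronic energy above the reactant at its lowest located minimum in the gas phase, always with the saddle point and the minima on both sides as optimised at B3LYP-D3(BJ)/def2-SVP, comes to 23.7 kcal/mol at B3LYP-D3(BJ)/def2-SVP, 27.1 kcal/mol at B3LYP-D3(BJ)/def2-TZVP, 27.8 kcal/mol at M06-2X/6-311+G(d,p), 21.8 kcal/mol at PBE0-D3(BJ)/def2-SVP and 29.3 kcal/mol at ωB97M-V/def2-TZVP. Each of these can also be set against the level that produced the geometries. With B3LYP-D3(BJ)/def2-SVP as the reference, B3LYP-D3(BJ)/def2-TZVP//B3LYP-D3(BJ)/def2-SVP gives a barrier, counted from the reactant at its lowest located minimum, that is 3.4 kcal/mol higher, in electronic energy in the gas phase. Next, with B3LYP-D3(BJ)/def2-SVP as the reference, M06-2X/6-311+G(d,p)//B3LYP-D3(BJ)/def2-SVP gives a barrier, counted from the reactant at its lowest located minimum, that is 4.1 kcal/mol higher, in electronic energy in the gas phase. For the third comparison, with B3LYP-D3(BJ)/def2-SVP as the reference, PBE0-D3(BJ)/def2-SVP//B3LYP-D3(BJ)/def2-SVP gives a barrier, counted from the reactant at its lowest located minimum, that is 1.9 kcal/mol lower, in electronic energy in the gas phase.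

Does a solvent around the molecule move the height of the saddle point? Starting with one solvent and one model, going from the gas phase to a conductor-like polarizable continuum model of acetonitrile at B3LYP-D3(BJ)/def2-SVP, in electronic energy, moves the barrier, counted from the reactant at its lowest located minimum, by 0.4 kcal/mol: the two values count as about the same. Staying with that solvent, going from the gas phase to the SMD (solvation model based on density) continuum model of acetonitrile at B3LYP-D3(BJ)/def2-SVP, in electronic energy, moves the barrier, counted from the reactant at its lowest located minimum, by 0.2 kcal/mol: the two values count as about the same. Turning to the other solvent, going from the gas phase to a conductor-like polarizable continuum model of toluene at B3LYP-D3(BJ)/def2-SVP, in electronic energy, moves the barrier, counted from the reactant at its lowest located minimum, by 0.3 kcal/mol: the two values count as about the same. Its second model completes the set: going from the gas phase to the SMD (solvation model based on density) continuum model of toluene at B3LYP-D3(BJ)/def2-SVP, in electronic energy, moves the barrier, counted from the reactant at its lowest located minimum, by 0.1 kcal/mol: the two values count as about the same.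

That leaves the place where the step ends up. The step has a reaction energy that comes to -39.6 kcal/mol between the minima at the two ends of the path, in electronic energy at B3LYP-D3(BJ)/def2-SVP in the gas phase. The ring closure shows a reaction energy that comes to -42.9 kcal/mol between the minima at the two ends of the path, in electronic energy at ωB97M-V/def2-TZVP//B3LYP-D3(BJ)/def2-SVP in the gas phase.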